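The forecaster saw the structures and the bonds that change, and it saw nothing of the calculation: no energy, no length, no charge. I start from the same place. The reaction as drawn is `C#C/[CH:8]=[N:9]/O.[OH2:2]>>C#C[CH2:8][N:9](O)[OH:2]`. Partner A is `[OH2:2]`, which bears O2 and H2, and partner B is `C#C/[CH:8]=[N:9]/O`, which bears C8 and N9. C8 and N9 share a double bond in partner B. C8 carries the ethynyl group, and N9 carries a hydroxyl group. I read off what must change. C8-H2 forms. N9-O2 forms. O2-H2 breaks. C8-N9 drops to a single bond. The reacting atoms form a ring of four atoms at the transition state.

Now the forecaster's reasoning. The forecaster pictured water adding across the carbon-nitrogen double bond in one motion. It argued that a four-center path would be poorly aligned. It reasoned that hydrogen going to carbon would leave the developing charge separation poorly stabilized. It thought that the lone pairs of the hydroxyl group on N9 would repel the incoming oxygen. The forecaster concluded that the new N9-O2 bond would be weak. The forecaster judged that the step should be clearly endothermic. The forecaster inferred a late transition state from that. It expected C8-H2 to be stretched but past the midpoint. It expected N9-O2 to be somewhat longer than the final bond but already strongly engaged. It guessed a barrier in the range of uncatalyzed four-center hydrations with hydrogen transfer to carbon.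

I commit to the geometry now. The calculation locates a saddle point with a single imaginary frequency of 2044i cm-1. The path has a single stage. What moves in that mode? O2-H2 makes up 61% of the stretching of the three forming and breaking bonds in the imaginary mode, and C8-H2 makes up 39% of the stretching of the three forming and breaking bonds in the imaginary mode. For the remaining bond, N9-O2 makes up 0% of the stretching of the three forming and breaking bonds in the imaginary mode.

Next come the distances at that point. The optimised structure has a C8-H2 distance of 1.29 Å at the transition state. The forecast of 1.35 Å for C8-H2 came out 0.06 Å too long, which counts as a hit. The product end has a C8-H2 distance of 1.11 Å at the product end of the path. Now the nitrogen side. The new bond from O2 spans an N9-O2 distance of 1.98 Å at the transition state. The forecast of 1.65 Å for N9-O2 came out 0.33 Å too short. The path closes on an N9-O2 distance of 1.42 Å at the product end of the path. Then the breaking bond. Water starts with an O2-H2 distance of 0.97 Å at the reactant end of the path, and the saddle point has an O2-H2 distance of 1.38 Å at the transition state.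

Lengths are one measure. I turn to bond orders and charges. By bond order is meant the Wiberg bond order in the IAO basis, by charge the IAO charge, at B3LYP-D3(BJ)/def2-SVP. The saddle point shows C8-H2 with a bond order of 0.52 at the transition state, N9-O2 with a bond order of 0.53 and O2-H2 with a bond order of 0.34. The carbon-nitrogen bond stands with C8-N9 with a bond order of 1.12. C8-H2 stands at 57% of its change in bond order, and N9-O2 stands at 53% of its change in bond order. O2-H2 stands at 62% of its change in bond order. On average the three forming and breaking bonds stand at 57% of their change in bond order, with a synchronicity of 0.96 at the transition state. As for where the saddle point sits along the path, the blind forecast that the transition state would be late does not hold: the saddle point is central.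

Now the partners. The orbitals set the HOMO of partner A at -7.9 eV at B3LYP-D3(BJ)/def2-SVP against the LUMO of partner B at -1.3 eV at B3LYP-D3(BJ)/def2-SVP. The gap from the HOMO of partner A to the LUMO of partner B at B3LYP-D3(BJ)/def2-SVP, 6.6 eV, is smaller than the gap from the HOMO of partner B to the LUMO of partner A at B3LYP-D3(BJ)/def2-SVP, 8.1 eV. For C8 the calculation has -0.03 e on C8 at the reactant end of the path, then -0.23 e on C8 at the transition state. For N9 the pair runs -0.08 e on N9 at the reactant end of the path, then 0.08 e on N9 at the transition state. Across the two molecules I find a net charge of -0.01 e on partner A at the transition state and a net charge of 0.01 e on partner B at the transition state.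

Energy comes at the end of my list. Unless something else is named, an energy here is an electronic energy at ωB97M-V/def2-TZVP on geometries from B3LYP-D3(BJ)/def2-SVP in the gas phase, and a barrier is counted from the complex of the two partners. The step carries a reaction energy in electronic energy between the minima at the two ends of the path at ωB97M-V/def2-TZVP//B3LYP-D3(BJ)/def2-SVP in the gas phase that comes to 30.2 kcal/mol. The climb itself is what remains. The calculation arrives at a barrier of 86.6 kcal/mol in electronic energy above the complex of the two partners at ωB97M-V/def2-TZVP//B3LYP-D3(BJ)/def2-SVP in the gas phase. The blind forecast of 55.0 kcal/mol for the barrier in electronic energy above the complex of the two partners at ωB97M-V/def2-TZVP//B3LYP-D3(BJ)/def2-SVP in the gas phase came out 31.6 kcal/mol too low.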